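`CO[C:1]1=[CH:8][CH:9]=[CH:6][C@@H:7]1[SiH3:2]>>CO[C@@:1]1([SiH3:2])[CH:8]=[CH:9][CH:6]=[CH:7]1`

`Brc1ccc([C:1]2=[CH:8][CH:9]=[CH:6][C@@H:7]2[SiH3:2])cc1>>Brc1ccc([C@:1]2([SiH3:2])[CH:7]=[CH:6][CH:9]=[CH:8]2)cc1`

The two reactions drawn here belong to one class: read from left to right, each is a [1,5]-sigmatropic shift of a silyl group around a cyclopentadiene ring.

The single change between the two structures is the group on C1: in the methoxy member it is a methoxy group, bound through its oxygen, and in the 4-bromophenyl member it is a 4-bromophenyl ring, bound through the ring carbon opposite the bromine. The remainder of the two reactants is identical. Each holds a five-membered carbon ring of C1, C8, C9, C6 and C7, with C1-C8 and C9-C6 drawn as double bonds. C7 is the one saturated ring atom; it carries a hydrogen and the silyl group, attached through Si2, and it is bonded to C1 in the ring. In both reactions one bond forms, Si2-C1, and one breaks, Si2-C7. Within the ring, C1-C8 drops to a single bond, C9-C6 drops to a single bond, C8-C9 rises to a double bond and C7-C6 rises to a double bond. The varied group stands on C1, an atom that gains a bond, directly next to C7, the atom that loses one. Each product is again a cyclopentadiene ring, now with C1 as its saturated atom, bearing both the silyl group and the varied group, while C7 keeps its hydrogen.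

Each structure is optimised at B3LYP-D3(BJ)/def2-SVP, and the harmonic frequencies are computed on it at the same level; the zero of both barriers is the reactant at its lowest located minimum; the level B3LYP-D3(BJ)/def2-SVP and the gas phase hold for every barrier here; which barrier is the lower is said only for gaps over 1.0 kcal/mol; 298.15 K and 1 atm, ideal gas, are the conditions of the free energies.

The methoxy member's barrier stands at 20.9 kcal/mol and the 4-bromophenyl member's at 17.2 kcal/mol in electronic energy: the two lie 3.7 kcal/mol apart, and the 4-bromophenyl member has the lower barrier.

In free energy, the methoxy member has a barrier of 21.2 kcal/mol and the 4-bromophenyl member one of 17.3 kcal/mol; between the two lies a gap of 3.9 kcal/mol, the 4-bromophenyl member being the lower.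

The change from electronic energy to free energy moves the methoxy member's barrier by +0.3 kcal/mol and the 4-bromophenyl member's by +0.1 kcal/mol; taken as the 4-bromophenyl member's barrier less the methoxy member's, the gap is -3.7 kcal/mol in electronic energy and -3.9 kcal/mol in free energy, a move of 0.2 kcal/mol.

With 132 pairs of 107 reactions of this class counted, the sizes of the moves have these medians: 0.5 kcal/mol for a barrier, 0.3 kcal/mol for a gap; for eight of ten gaps the move is 0.6 kcal/mol or less; of the 98 pairs whose gap is called in electronic energy, the order is kept in free energy by 93, turned round by none and too close to call for 5; the count holds this pair too.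

Turning to a further pair of the class, the gap in free energy is usually found within 0.6 kcal/mol of the gap in electronic energy; a single barrier moves further, though by less than twice as much: 0.5 kcal/mol in the median against 0.3 kcal/mol; what is counted is how the change of the kind of energy carries through a pair, not the error of the harmonic treatment.

Worked on this pair: a move of 0.2 kcal/mol, within the 0.6 kcal/mol that eight of ten keep; the pair's order holds: the 4-bromophenyl member has the lower barrier in electronic energy and in free energy.

How often such an estimate holds was counted on some computed cases of the class; for further cases it may hold less often.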